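The bonds to be made and broken are named by the atom labels of the reaction as drawn, `C/[C:4](c1ccc([N+](=O)[O-])cc1)=[S+:1]\[O-:6].FC(F)(F)[C:2]#[C:7]C(F)(F)F>>C[C@:4]1(c2ccc([N+](=O)[O-])cc2)[S:1][O:6][C:7](C(F)(F)F)=[C:2]1C(F)(F)F`. As drawn, from left to right, this step is a 1,3-dipolar cycloaddition of a sulfine (a thiocarbonyl oxide) to an alkyne. Two bonds have to be made: C4-C2 and O6-C7. Each runs from an end of the sulfine to a carbon of the alkyne. No drawn bond breaks outright: C4-S1 drops from a double to a single bond, and C2-C7 drops from a triple to a double bond. S1-O6 is drawn as a single bond on both sides of the arrow. The sulfine `C/[C:4](=[S+:1]\[O-:6])c1ccc([N+](=O)[O-])cc1` offers a chain of three atoms, C4, S1 and O6, with a formal positive charge on S1 and a formal negative charge on O6. Its end carbon C4 bears a methyl group and a para-nitrophenyl group, while O6, at the other end of the chain, is bonded to S1 alone. The nitro group and the benzene ring take no part in the bond changes. The alkyne `FC(F)(F)[C:2]#[C:7]C(F)(F)F` offers C2 and C7, joined by the triple bond, and each of these carbons bears one trifluoromethyl group. As drawn, the two alkyne carbons are alike; the labels tell them apart by their partners, C4 for C2 and O6 for C7. At the saddle point the reacting atoms form a ring of five atoms. The product `C[C@:4]1(c2ccc([N+](=O)[O-])cc2)[S:1][O:6][C:7](C(F)(F)F)=[C:2]1C(F)(F)F` contains a new ring of five atoms, in which sulfur and oxygen stand side by side; C4 now bears the methyl group, the para-nitrophenyl group, S1 and C2, the new C2-C7 double bond carries both trifluoromethyl groups, and the formal charges on S1 and O6 are gone. Barriers from the separated molecules, in electronic energy, in the gas phase, on geometries optimised at B3LYP-D3(BJ)/def2-SVP. From M06-2X/def2-TZVP to ωB97M-V/def2-TZVP this step's barrier goes from 15.8 kcal/mol to 14.4 kcal/mol: by -1.4 kcal/mol. The 511 steps of its class computed alike show -0.5 kcal/mol in the median for that change, eight of ten between -1.1 kcal/mol and +0.2 kcal/mol: this step lies under the lower end of that span. Between M06-2X/def2-TZVP and ωB97M-V/def2-TZVP the class's median move is small, -0.5 kcal/mol: on a next step of this class computed alike it is the allowance that counts: 0.7 kcal/mol around the barrier at M06-2X/def2-TZVP with the median added, as in eight of ten or more of these steps. This step's own sum, 15.3 kcal/mol, misses its barrier at ωB97M-V/def2-TZVP by 0.9 kcal/mol: more than the allowance.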